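In `C/[CH:9]=[C:4](/C)N.[H]/N=[C:2](\C)[NH2:6]>>[H]/N=[C:2](\C)[CH:9](C)[C:4](C)(N)[NH2:6]`, with C2-C9 and N6-C4 to make and C2-N6 to break, what happens at the atoms, and how far does the barrier depend on the kind of calculation?

Sorted by what happens to the bonds, this step stands with steps that start from two molecules, from a public data set, recomputed alike, in which likewise a carbon-carbon bond forms, a carbon-nitrogen bond forms, a carbon-nitrogen bond breaks and a carbon-carbon double bond becomes a single bond. Membership goes by the changing bonds and by which of them share an atom, not by what else the molecules bear; the largest member has 10 non-hydrogen atoms.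

Good question, and we can take it one molecule at a time. The enamine `C/[CH:9]=[C:4](/C)N` has its double bond between C4 and C9. C4 carries a methyl group and an amino group; C9 carries a methyl group and one hydrogen. The amidine `[H]/N=[C:2](\C)[NH2:6]` has C2 at its centre, and C2 carries a methyl group, a double bond to an imine nitrogen with one hydrogen on it, and the amino nitrogen N6 with its two hydrogens. In the same step that makes and breaks those three bonds, C4-C9 drops to a single bond. At the saddle point C2, C9, C4 and N6 form a ring of four atoms. In the product `[H]/N=[C:2](\C)[CH:9](C)[C:4](C)(N)[NH2:6]` the two molecules have become one: C2 now bears C9 where it bore N6, and C4 now bears two amino groups, N6 being the new one, beside its methyl group and C9.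

Gas phase, electronic energies, barriers from the separated molecules; the geometries come from B3LYP-D3(BJ)/def2-SVP. +2.0 kcal/mol: by so much this step's barrier moves from B3LYP-D3(BJ)/def2-SVP, 51.0 kcal/mol, to ωB97M-V/def2-TZVP, 53.0 kcal/mol. Over 217 steps of the class, computed alike, that change has a median of +3.7 kcal/mol; its middle eight tenths run from +2.1 kcal/mol to +5.5 kcal/mol: this step lies under the lower end of that span. Take the barrier at B3LYP-D3(BJ)/def2-SVP of a next step computed alike and add the median of its class; the barrier at ωB97M-V/def2-TZVP should lie within 1.8 kcal/mol of that: of the steps counted, eight of ten or more bear that out. This step itself: 51.0 kcal/mol at B3LYP-D3(BJ)/def2-SVP against 53.0 kcal/mol at ωB97M-V/def2-TZVP, 2.0 kcal/mol apart; with the median added 54.7 kcal/mol, 1.7 kcal/mol apart: within the allowance; the allowance is the greater distance from the median to an end of the span, so a step past the end nearer the median may still lie within it. This step is one of the 217 steps counted.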